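In `C[C:10]1=[CH:2][CH:6]=[CH:1][CH2:8][S:3](=O)(=O)[CH2:7]1>>C[C:10](/[CH:2]=[CH:6]\[CH:1]=[CH2:8])=[CH2:7].O=[S:3]=O`, the bonds C8-S3 and C7-S3 have to break: what barrier does the step carry in two kinds of calculation, and what is to be allowed on a next step of its class? The step drawn here, read from left to right, is a cheletropic loss of sulfur dioxide from a 2,7-dihydrothiepine 1,1-dioxide to a hexa-1,3,5-triene whose middle double bond is cis along the chain. The reactant `C[C:10]1=[CH:2][CH:6]=[CH:1][CH2:8][S:3](=O)(=O)[CH2:7]1` is a seven-membered ring of six carbons and one sulfur. S3 carries two oxygens, each doubly bonded, and its two ring neighbours are the methylene carbons C7 and C8. From C8 the ring runs through C1, C6 and C2 to C10 and closes at C7. Two double bonds lie in the ring, C1-C6 and C2-C10, joined by the single bond C6-C2, and C10 bears a methyl group. S3 departs with its two oxygens as sulfur dioxide, `O=S=O`. In the open carbon chain `[CH2:8]=[CH:1]/[CH:6]=[CH:2]\[C:10](=[CH2:7])C`, C8-C1, C6-C2 and C10-C7 each rises to a double bond, while C1-C6 and C2-C10 each drops to a single bond. C7 and C8 are now the two methylene ends of that chain, each bonded to carbon alone. Geometries from B3LYP-D3(BJ)/def2-SVP; on them electronic energies in the gas phase, barriers from the reactant at its lowest located minimum. 34.9 kcal/mol at M06-2X/def2-TZVP, 37.4 kcal/mol at ωB97M-V/def2-TZVP: this step's barrier moves by +2.5 kcal/mol between the two. Eight of ten of the 137 steps of its class computed alike show a move between +2.5 kcal/mol and +3.0 kcal/mol, with a median of +2.7 kcal/mol: this step lies at the lower edge of that span. The barrier at ωB97M-V/def2-TZVP of a next step computed alike is estimated by its barrier at M06-2X/def2-TZVP with the class's median added, give or take 0.3 kcal/mol: it held in eight of ten or more of these steps. With nothing added this step's barrier at M06-2X/def2-TZVP lies 2.5 kcal/mol from the one at ωB97M-V/def2-TZVP; the class's median brings it to 37.6 kcal/mol, which is 0.2 kcal/mol off: within the allowance. This step belongs to the 137 steps counted.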